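What sits on the reacting atoms? In the alkyne `CC(C)(C(F)(F)F)[C:1]#[CH:7]`, a triple bond joins C1 and C7. C7 carries one hydrogen, and C1 carries a carbon that bears two methyl groups and a trifluoromethyl group. In the ketene `O=[C:5]=[CH2:6]`, C5 carries the oxygen through a double bond and is doubly bonded to C6, a methylene end.

What do these two molecules become? They become the single molecule `CC(C)(C(F)(F)F)[C:1]1=[CH:7][C:5](=O)[CH2:6]1`.

The step drawn here, read from left to right, is a [2+2] cycloaddition of a ketene with an alkyne to a cyclobutenone.

Which bonds are new? Two bonds form, C6-C1 and C5-C7. The new bond C6-C1 joins the methylene carbon C6 to the alkyne carbon that bears the substituent. The new bond C5-C7 joins the carbonyl carbon C5 to the alkyne carbon that bears the hydrogen.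

Which bonds are gone? The drawing shows none broken outright: C6-C5 drops to a single bond, and C7-C1 drops to a double bond.

What ring results? The product holds one ring of four carbon atoms, and one of these carries the carbonyl oxygen.

The geometries come from B3LYP-D3(BJ)/def2-SVP and stay the same at both levels; reaction energies are differences between the separate, relaxed molecules of the two sides; the energies are electronic, in the gas phase.

This step's reaction energy is -38.3 kcal/mol at B3LYP/def2-SVP and -43.5 kcal/mol at B3LYP-D3(BJ)/def2-SVP; that is a shift of -5.2 kcal/mol.

Over 76 counted steps of this class, the median shift is -5.5 kcal/mol and eight of ten fall between -7.5 kcal/mol and -4.1 kcal/mol; among those counted, this step lies inside that span.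

For a further step of this class, the estimate of the reaction energy at B3LYP-D3(BJ)/def2-SVP is the value at B3LYP/def2-SVP less 5.5 kcal/mol, usually to within 2.0 kcal/mol, that span's farthest reach from its median; what the margin covers is the shift's spread among the counted steps, not the error of either level.

This step by the rule: -38.3 kcal/mol less 5.5 kcal/mol comes to -43.8 kcal/mol; at B3LYP-D3(BJ)/def2-SVP the calculation gives -43.5 kcal/mol, 0.3 kcal/mol away, inside the margin.

How often such an estimate holds was counted on some computed cases of the class; for further cases it may hold less often.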